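In `CCC/[C:9](C)=[S+:4]/[O-:2].c1cncc([C:6]#[CH:5])c1>>CCC[C@:9]1(C)[S:4][O:2][CH:5]=[C:6]1c1cccnc1` you have to make two bonds, C9-C6 and O2-C5. Read the drawing closely and you see what else goes with them: C9-S4 drops to a single bond, and the triple bond C6-C5 ends up as a double bond. Count round the product and you get a ring of five atoms: C9, C6, C5, O2 and S4.

What stays the same in this pair? The partner `CCC/C(C)=[S+]/[O-]` is common to both reactions. What changes is the group on C6: the molecule `C#Cc1cccnc1` carries 3-pyridyl there, and `C#CCOC` carries methoxymethyl, giving `CCC/[C:9](C)=[S+:4]/[O-:2].COC[C:6]#[CH:5]>>CCC[C@@:9]1(C)[S:4][O:2][CH:5]=[C:6]1COC`. Where does that group sit? Directly on C6, an atom that gains a bond in this step. What happens to the barrier? How do the two new bonds respond? Where does each reaction end?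

Start with the barrier, and with the convention behind it: the setting, unless another is named: electronic energy, ωB97M-V/def2-TZVP//B3LYP-D3(BJ)/def2-SVP, the gas phase, with a barrier measured from the separated molecules. In the calculation, going from the methoxymethyl member to the 3-pyridyl member lowers the barrier in electronic energy above the separated molecules at ωB97M-V/def2-TZVP//B3LYP-D3(BJ)/def2-SVP in the gas phase by 1.1 kcal/mol, from 24.9 kcal/mol to 23.8 kcal/mol.

Now go to the two transition states, where you read charges as well as distances: bond orders are Wiberg bond orders in the IAO basis and charges are IAO charges, at B3LYP-D3(BJ)/def2-SVP. The transition state is early in both members.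

The group stands on C6. The bond to ask about next is C9-C6. How long is it at each saddle point? In the optimised structures, C9-C6 at the transition state of the methoxymethyl member, 2.31 Å, is shorter than that bond at the transition state of the 3-pyridyl member, 2.47 Å. Now turn to the other new bond. What about O2-C5? Here, O2-C5 at the transition state of the methoxymethyl member, 2.05 Å, is longer than that bond at the transition state of the 3-pyridyl member, 1.90 Å. How evenly does the methoxymethyl member bring in its two bonds? At the transition state of the methoxymethyl member, C9-C6 and O2-C5 are about equally far along.

What sits on the atoms of O2-C5? At the oxygen, the charge on O2 at the transition state of the 3-pyridyl member, -0.65 e, is more positive than that at the transition state of the methoxymethyl member, -0.69 e. At its carbon partner, the charge on C5 at the transition state of the 3-pyridyl member, -0.09 e, is more positive than that at the transition state of the methoxymethyl member, -0.13 e. And on the pair that makes C9-C6? The two members are about the same in the charge on C9 and the charge on C6, all at the transition state.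

Where does each reaction end? For the finished rings, the reaction energy in electronic energy between the separate, relaxed molecules of the two sides at ωB97M-V/def2-TZVP//B3LYP-D3(BJ)/def2-SVP in the gas phase for the 3-pyridyl member, -46.4 kcal/mol, is higher than that for the methoxymethyl member, -48.9 kcal/mol.

Back to the bond at the group's own carbon: does the C9-C6 distance go along with the barrier here?

In this pair the lower barrier in electronic energy above the separated molecules at ωB97M-V/def2-TZVP//B3LYP-D3(BJ)/def2-SVP in the gas phase goes with the longer C9-C6 distance at the transition state.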